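The fluorinated lactone `O=c1o[cH:1][cH:9][cH:3][c:4]1F` is the same in all five members. Its fluorine stands on C4, which is bonded to the lactone carbonyl carbon, while C1 at the other end of the reacting unit bears one hydrogen and is bonded to the ring oxygen. The alkyne partner, here `[CH:6]#[C:5]c1ccc(C(F)(F)F)cc1`, has a terminal C6 with its hydrogen and an inner C5 that bears the group that varies. The 4-(trifluoromethyl)phenyl member is drawn as `O=c1o[cH:1][cH:9][cH:3][c:4]1F.FC(F)(F)c1ccc([C:5]#[CH:6])cc1>>O=C1O[C@@H:1]2[CH:9]=[CH:3][C@@:4]1(F)[C:5](c1ccc(C(F)(F)F)cc1)=[CH:6]2`. In every member two bonds form, C4-C5 and C1-C6, and C5-C6 drops to a double bond. In the product C1 and C4 are bridgeheads, joined by three bridges: the lactone oxygen and carbonyl carbon, C9 and C3, and C6 and C5.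

The group that varies sits directly on C5, one of the two alkyne carbons that take up a new bond. In three members C5 is bonded to a ring carbon of a phenyl group with a substituent opposite the alkyne: the 4-(trifluoromethyl)phenyl, 4-methoxyphenyl and 4-nitrophenyl members. In the other two C5 is bonded to a main-group atom other than carbon: silicon in the trimethylsilyl member, `C#C[Si](C)(C)C`, and boron in the dimethoxyboryl member, `C#CB(OC)OC`.

The forecaster reasoned that the lactone would pair best with an electron-poor alkyne, because the C4 terminus beside the carbonyl would then bond to the most polarized alkyne carbon, but it was probably mistaken in taking C5 for that carbon, since a π acceptor on C5 makes C6 the electrophilic end. It expected the empty orbital on boron to lower the alkyne's accepting orbital sharply, and that the small dimethoxyboryl member would have the lowest barrier. The 4-nitrophenyl member should come second as the next strongest acceptor. The 4-(trifluoromethyl)phenyl member should come third as a weaker one. The forecaster thought that the 4-methoxyphenyl member would stand above these because its group would push electron density into the alkyne. The forecaster argued that the trimethylsilyl group would neither withdraw nor donate appreciably, and that its size beside the fluorine and the carbonyl would give the highest barrier of the set.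

One convention covers the energies below: barriers are counted from the separated molecules; unless something else is named they are given in electronic energy, in the gas phase, at ωB97M-V/def2-TZVP//B3LYP-D3(BJ)/def2-SVP. On the five barriers, the blind forecast that the barriers would rise in the order the dimethoxyboryl member, the 4-nitrophenyl member, the 4-(trifluoromethyl)phenyl member, the 4-methoxyphenyl member and the trimethylsilyl member does not hold: in rising order of the barrier in electronic energy above the separated molecules at ωB97M-V/def2-TZVP//B3LYP-D3(BJ)/def2-SVP in the gas phase: the dimethoxyboryl member, 18.2 kcal/mol; the trimethylsilyl member, 19.3 kcal/mol; the 4-nitrophenyl member, 20.6 kcal/mol, and the 4-(trifluoromethyl)phenyl member, 20.7 kcal/mol, and the 4-methoxyphenyl member, 20.7 kcal/mol, about the same. Across the series the barrier spans a range of 2.5 kcal/mol between the lowest and the highest value of the barrier in electronic energy above the separated molecules at ωB97M-V/def2-TZVP//B3LYP-D3(BJ)/def2-SVP in the gas phase in the series.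

For the structures at the saddle points, charges are IAO charges and bond orders are Wiberg bond orders in the IAO basis, at B3LYP-D3(BJ)/def2-SVP. The transition state is early in all five members. On average the two forming bonds stand at 32% of their change in bond order at the transition state of the 4-methoxyphenyl member, and on average the two forming bonds stand at 35% of their change in bond order at the transition state of the dimethoxyboryl member. How evenly do the two new bonds develop? In rising order of the synchronicity at the transition state: the 4-methoxyphenyl member, 0.51, and the 4-nitrophenyl member, 0.53, and the 4-(trifluoromethyl)phenyl member, 0.55, about the same; the dimethoxyboryl member, 0.65; the trimethylsilyl member, 0.76. C1-C6 is further along than C4-C5 at the transition state of the trimethylsilyl member, and at the transition state of the dimethoxyboryl member, C4-C5 is less advanced than C1-C6.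

The optimised structures have a C4-C5 distance of 2.65 Å at the transition state of the 4-methoxyphenyl member, a C4-C5 distance of 2.62 Å at the transition state of the 4-nitrophenyl member and a C4-C5 distance of 2.60 Å at the transition state of the 4-(trifluoromethyl)phenyl member. Beside these stand a C4-C5 distance of 2.43 Å at the transition state of the trimethylsilyl member and a C4-C5 distance of 2.51 Å at the transition state of the dimethoxyboryl member. Does the C4-C5 distance at the transition state go along with the barrier?

Among the five members, in six of the seven pairs that differ in both, the lower barrier in electronic energy above the separated molecules at ωB97M-V/def2-TZVP//B3LYP-D3(BJ)/def2-SVP in the gas phase goes with the shorter C4-C5 distance at the transition state, in the other one with the longer.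

Next comes the charge on C5. In rising order of the charge on C5 at the transition state: the trimethylsilyl member, -0.31 e; the dimethoxyboryl member, -0.13 e; the 4-(trifluoromethyl)phenyl member, -0.01 e, and the 4-nitrophenyl member, -0.01 e, and the 4-methoxyphenyl member, 0.00 e, about the same. Does this charge go along with the barrier?

Among the five members, in six of the seven pairs that differ in both, the lower barrier in electronic energy above the separated molecules at ωB97M-V/def2-TZVP//B3LYP-D3(BJ)/def2-SVP in the gas phase goes with the more negative charge on C5 at the transition state, in the other one with the more positive.

The remaining quantity is the reaction energy. In rising order of the reaction energy in electronic energy between the separate, relaxed molecules of the two sides at ωB97M-V/def2-TZVP//B3LYP-D3(BJ)/def2-SVP in the gas phase: the 4-(trifluoromethyl)phenyl member, -39.6 kcal/mol, and the 4-methoxyphenyl member, -39.5 kcal/mol, and the 4-nitrophenyl member, -39.5 kcal/mol, about the same; the dimethoxyboryl member, -36.8 kcal/mol, and the trimethylsilyl member, -36.5 kcal/mol, about the same. Does the reaction energy go along with the barrier?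

Among the five members, in every pair that differs in both, the lower barrier in electronic energy above the separated molecules at ωB97M-V/def2-TZVP//B3LYP-D3(BJ)/def2-SVP in the gas phase goes with the higher reaction energy between the separate, relaxed molecules of the two sides; in one further pair the barrier differs though the reaction energy does not.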